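The forecaster could see the drawn structures, the list of bonds that change, and the setting of the calculation; it could see no energy, no length and no bond order. The reactant is `C[O:1][CH2:3][N:4](C)[CH2:7]O`. In it N4 carries a methyl group and two methylene arms: C3, which bears the methoxy oxygen O1, and C7, which bears a hydroxyl group. The products are `C[N:4]=[CH2:3]` and `C[O:1][CH2:7]O`. Set side by side, the drawings show that C7-O1 forms, that C7-N4 breaks, that C3-O1 breaks, and that C3-N4 rises to a double bond. The four reacting atoms O1, C3, N4 and C7 make up a ring of four atoms at the transition state.

The forecaster reasoned that a four-centre exchange of this kind would have poor orbital overlap and that its barrier should therefore be raised. It reasoned that the lone pair on nitrogen and the hydroxyl group on C7 would stabilise the charge separation that it pictured at the transition state. The forecaster thought that these groups would bring the barrier down relative to a bare hydrocarbon shift, but that the charge separation would remain costly without a surrounding medium. The barrier guess was expected to balance these two considerations.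

On geometry, the forecaster pictured C7 as the pivot of the exchange. It reasoned that the bond made at C7 and the bond given up at C7 should both be partially developed, and that the two distances should therefore be equal. The forecaster assumed that the reaction would be roughly thermoneutral, since it judged that the bonds exchanged would nearly balance. The forecaster concluded from this that the transition state would be central.

The energies are electronic energies at B3LYP-D3/TZVP in the gas phase, each side as the set optimised it, each molecule on its own: the energies and the saddle point come from the RGD1 data set, which assigned the saddle point to this reaction with a trained classifier and reports no path followed from it at a DFT level. Ours are the bond orders (Wiberg, IAO basis) and the IAO charges, at B3LYP-D3(BJ)/def2-SVP on the set's geometries.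

The geometry of the four-membered ring comes first. At the saddle point the calculation gives 2.19 Å for C7-O1 and 2.48 Å for C7-N4 and 1.68 Å for C3-O1 at the transition state. The bond orders describe the same picture: the calculation gives a C7-O1 bond order of 0.30 and a C7-N4 bond order of 0.28. On the two bonds that break: the bond order of C7-N4 at the transition state, 0.28, is smaller than that of C3-O1, 0.58. The bond between C3 and N4 shows a C3-N4 bond order of 1.39 at the transition state. Expressed as shares of each bond's change: C7-O1 has made 31% of its change in bond order, C7-N4 has made 72% of its change in bond order, and C3-O1 has made 38% of its change in bond order. For the average of these: the three forming and breaking bonds have made 47% of their change in bond order on average. The calculation also gives a synchronicity of 0.73 at the transition state. The charges on the two heteroatoms of the ring are a charge of -0.45 e on N4 at the transition state and a charge of -0.45 e on O1.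

The energies are next. The calculation gives an 83.3 kcal/mol barrier above the reactant. For the balance between the two sides it gives a reaction energy of 15.8 kcal/mol. At this level, with the products taken separately, the reaction is more uphill than the roughly thermoneutral one that the forecaster assumed. The back reaction has a reverse barrier above the separate products that comes to 67.5 kcal/mol.

The verdicts can now be taken item by item. On the height of the saddle point: the blind forecast of 38.0 kcal/mol for the barrier was 45.3 kcal/mol too low. On the bond that forms at C7: the blind forecast of 2.05 Å for C7-O1 at the transition state was 0.14 Å too short, which counts as a hit. On the bond that breaks at C7: the forecast of 2.05 Å for C7-N4 was 0.43 Å too short. On the position of the saddle point between the two sides: the blind forecast that the transition state would be central holds: this is a central transition state.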